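The case under discussion is drawn as `[BH3-:8][NH3+:1].C[C:3](CC1CC1)=[O:2]>>[BH2:8][NH2:1].C[C@@H:3](CC1CC1)[OH:2]`. As drawn, from left to right, this step is a transfer of two hydrogens from an amine borane to a carbonyl group.

The amine borane, `[BH3-:8][NH3+:1]`, has boron B8 and nitrogen N1 joined directly, and each of these atoms carries three hydrogens: B8 bears H8 and two further hydrogens, N1 bears H1 and two further hydrogens. The formal charges are drawn negative on B8 and positive on N1, and the molecule holds no carbon at all. Its partner is a ketone, `C[C:3](CC1CC1)=[O:2]`. The carbonyl carbon C3 is double-bonded to O2 and carries two carbon groups: a methyl group and a methylene group. That methylene group links C3 to a cyclopropane ring, a three-membered ring standing one atom away from C3, and none of the ring's bonds changes in this step. As drawn, neither C3 nor O2 bears a hydrogen on the left-hand side.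

The two hydrogens that move start on neighbouring atoms, B8 and N1, and end on neighbouring atoms, C3 and O2. The B8-H8 bond breaks and H8-C3 is the new bond at carbon. The H1-N1 bond breaks and H1-O2 is the new bond at oxygen. In the same step C3-O2 drops to a single bond. The alcohol `C[C@H:3]([OH:2])CC1CC1` has a hydroxyl group on C3, and C3 now bears the former H8 as well, which makes it a stereocentre, drawn in one configuration. The boron-nitrogen product `[BH2:8][NH2:1]` keeps two hydrogens on B8 and two on N1, both atoms drawn neutral.

Barriers from the complex of the two partners, in electronic energy, in the gas phase, on geometries optimised at B3LYP-D3(BJ)/def2-SVP. From the separated molecules this step's barrier at B3LYP/def2-SVP reads 7.0 kcal/mol; they first bind to a complex 9.3 kcal/mol below them, and from that complex the barriers here are counted. Keep basis-set superposition in mind: with a double-zeta basis, partners that sit close use each other's basis functions, so the complex and the saddle point both come out a few kcal/mol too low relative to the separated molecules. -2.1 kcal/mol: by so much this step's barrier moves from B3LYP/def2-SVP, 16.3 kcal/mol, to B3LYP-D3(BJ)/def2-SVP, 14.2 kcal/mol. Its class, 155 steps computed alike, has a median of -1.3 kcal/mol for that change, with eight of ten from -2.3 kcal/mol to -0.7 kcal/mol: this step lies inside that span. For a next step of this class computed alike: add the class's median to the barrier at B3LYP/def2-SVP and allow for 1.0 kcal/mol: in eight of ten or more of these steps the sum lay that near the barrier at B3LYP-D3(BJ)/def2-SVP. On this step itself 16.3 kcal/mol with the median added gives 15.0 kcal/mol, 0.8 kcal/mol from the 14.2 kcal/mol at B3LYP-D3(BJ)/def2-SVP: within that allowance; taken as it is, the barrier at B3LYP/def2-SVP misses that at B3LYP-D3(BJ)/def2-SVP by 2.1 kcal/mol; this step is one of the 155 steps counted.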